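How close can someone get to the barrier and the bond lengths of this step from the structures alone?

Let us take it slowly, and begin with what the forecaster could see and what it could not. It saw the structures, the bonds that change, the level of theory, the medium and the question. It saw no number of the calculation: no energy, no length, no charge. This is the reaction that lay in front of it: `O=[C:4]1[CH2:5][C@:1](c2ccccc2F)(C(F)(F)F)[O:9]1>>O=[C:4]=[O:9].Fc1ccccc1[C:1](C(F)(F)F)=[CH2:5]`. As drawn, from left to right, this step is a loss of carbon dioxide from a beta-lactone ([2+2] cycloreversion to an alkene).

Read the drawing with me. The lactone on the left holds a four-membered ring. C4 is the carbonyl carbon, joined to O9 and to the methylene carbon C5. C1 closes the ring between C5 and O9, and it carries the trifluoromethyl group and a fluorophenyl group. Two bonds break, C5-C4 and C1-O9. On the right, C5-C1 rises to a double bond and O9-C4 rises to a double bond. C1 and C5 end up in the alkene, C4 and O9 in the carbon dioxide.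

Now follow the forecaster's thinking. The forecaster reasoned that the bond to the ring oxygen should be the weaker and more polarized of the two breaking bonds. It expected C1-O9 to be stretched further at the transition state than C5-C4. The forecaster argued that the aryl group should stabilize a partial positive charge on C1. The forecaster thought that the trifluoromethyl group would counteract that stabilization. The forecaster judged that the help from the aryl group should put the barrier toward the lower end of its expected range. The forecaster also thought that opening the four-membered ring would supply a driving force. The forecaster reasoned that the step would release energy overall and that the transition state would be central.

Now we turn to the calculation, one item at a time, and we start with the geometry. The saddle point of this step has a single imaginary frequency of 813i cm-1. Within that motion, C5-C4 makes up 76% of the stretching of the two breaking bonds in the imaginary mode, while C1-O9 makes up 24% of the stretching of the two breaking bonds in the imaginary mode.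

Take the carbon-carbon bond of the ring. The computed geometries have C5-C4 measuring 1.52 Å at the reactant end of the path and C5-C4 measuring 1.74 Å at the transition state. The forecast of 1.95 Å for C5-C4 came out 0.21 Å too long.

The carbon-oxygen bond of the ring is the next to look at, with C1-O9 measuring 1.46 Å at the reactant end of the path and C1-O9 measuring 2.21 Å at the transition state. The forecast of 2.05 Å for C1-O9 came out 0.16 Å too short.

Lengths alone leave open how far each bond has changed, and for that we need a second scale. Here the charges are IAO charges and the bond orders are of Wiberg's kind, in the IAO basis, at B3LYP-D3(BJ)/def2-SVP. The two breaking bonds show a C5-C4 bond order of 0.61 at the transition state and a C1-O9 bond order of 0.16. The bond order of C1-O9 at the transition state, 0.16, is smaller than that of C5-C4, 0.61. On the other side of the change stand a C5-C1 bond order of 1.22 at the transition state and an O9-C4 bond order of 1.48.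

The ring oxygen and the carbonyl carbon deserve a glance as well. For the oxygen the calculation has a charge of -0.36 e on O9 at the reactant end of the path and a charge of -0.52 e on O9 at the transition state. For the carbonyl carbon, the values are a charge of 0.54 e on C4 at the reactant end of the path and a charge of 0.58 e on C4 at the transition state.

Next, put the bond orders on a common footing. C5-C4 has covered 36% of the way to its product bond order, and C1-O9 has covered 82% of the way to its product bond order. On average the two breaking bonds stand at 59% of their change in bond order. The blind forecast that the transition state would be central holds: the transition state is central. The path has a single stage. As for the sequence, along the path C1-O9 changes before C5-C4.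

Energy comes last, now that the structures are clear. Here barriers are counted from the minimum at the reactant end of the path; unless something else is named they are given in electronic energy, in the gas phase, at ωB97M-V/def2-TZVP//B3LYP-D3(BJ)/def2-SVP. The balance of the whole step is a reaction energy in electronic energy between the minima at the two ends of the path at ωB97M-V/def2-TZVP//B3LYP-D3(BJ)/def2-SVP in the gas phase that comes to -14.8 kcal/mol. The pass that the molecule must cross stands at a barrier of 44.1 kcal/mol in electronic energy above the minimum at the reactant end of the path at ωB97M-V/def2-TZVP//B3LYP-D3(BJ)/def2-SVP in the gas phase. The blind forecast of 36.0 kcal/mol for the barrier in electronic energy above the minimum at the reactant end of the path at ωB97M-V/def2-TZVP//B3LYP-D3(BJ)/def2-SVP in the gas phase came out 8.1 kcal/mol too low.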